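`COC[C@@H:1]1[CH2:4][CH:3]=[N:2]1`

C4-C1 breaks in this reaction, and no new pair of atoms is joined: C4-C3 rises to a double bond, N2-C1 rises to a double bond, and C3-N2 drops to a single bond. With labels on the reacting atoms, the reaction is `COC[C@@H:1]1[CH2:4][CH:3]=[N:2]1>>COC/[CH:1]=[N:2]/[CH:3]=[CH2:4]`. The reactant, `COC[C@@H]1CC=N1`, is a four-membered ring of three carbons and one nitrogen, with one double bond in the ring, between carbon and nitrogen. Its labelled form is `COC[C@@H:1]1[CH2:4][CH:3]=[N:2]1`. C1 is the saturated ring carbon on nitrogen: it is bonded to N2 and C4, and it carries one hydrogen and a methoxymethyl group. C1 is a stereocentre. C4 is a methylene carbon between C1 and C3, with two hydrogens and no other group. C3 is the imine carbon of the ring, with one hydrogen. N2 carries neither hydrogen nor substituent, and its two neighbours are C1 and C3. The methoxymethyl group is the one substituent on the ring: a methylene carbon joined to C1, then an ether oxygen, then a methyl group. None of its bonds is among those that change. The product, `C=C/N=C/COC`, is an open chain, labelled `COC/[CH:1]=[N:2]/[CH:3]=[CH2:4]`. The chain runs from the methyl group through the ether oxygen and the methylene carbon to C1, and on through N2 and C3 to C4. In the product, C1 is an imine carbon with one hydrogen, and the methoxymethyl group remains on it. N2 bears a vinyl group made up of C3 and C4. C3 keeps its one hydrogen, and C4 is the terminal methylene end with its two hydrogens. The imine double bond is drawn in the (E) form, and C1 is a trigonal carbon in the product. As drawn, this reaction is a four-electron ring opening of a 1-azetine; a card of that class is counted over 46 such reactions that we have computed ourselves, each with a path that joins its two ends; all of them are computed here along the path that forms the new carbon-nitrogen double bond in the (E) form, and start from a 1-azetine with a group at position 4, the saturated carbon on nitrogen. The level is ωB97M-V/def2-TZVP//B3LYP-D3(BJ)/def2-SVP in the gas phase, the energies are electronic, and a barrier counts from the minimum at the reactant end of the path. The card's median barrier is 30.6 kcal/mol, and eight of ten of its barriers lie between 26.7 kcal/mol and 34.4 kcal/mol. With each member left out in turn, the median of the others misses its barrier by 2.3 kcal/mol on the mean and comes within two kcal/mol for 59% of them. The card's estimate for this reaction, made without it, comes to 30.6 kcal/mol. Computed for this reaction itself, the barrier is 33.8 kcal/mol. This barrier lies inside the span in which eight of ten of the card's barriers lie. The estimate is 3.2 kcal/mol too low; this miss is larger than the card's mean error, 2.3 kcal/mol. At the saddle point, C4-C1: between 2.06 Å and 2.11 Å in eight of ten of the card's reactions, 2.09 Å by the card's estimate, 2.09 Å in the calculation. Judged by how far the bond changes have come, the transition state is central.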